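`CC(C)[C:1]#[N+:8][N-:4][C:2](C)=[CH2:3]`

You have an isopropyl group on C1, a methyl group on C2 and a methylene end at C3 in `CC(C)[C:1]#[N+:8][N-:4][C:2](C)=[CH2:3]`, and the other side of the step is `CC(C)[C:1]1=[N:8][N:4]=[C:2](C)[CH2:3]1`. As drawn, from left to right, this step is a 1,5-electrocyclisation of an N-vinyl nitrile imine. What is the molecule on the left? It is an open chain: C1 is triple-bonded to N8, N8 carries a positive formal charge, its neighbour N4 carries a negative one, and N4 is joined to C2, which is double-bonded to C3. And the molecule on the right? It is a neutral five-membered ring of C1, N8, N4, C2 and C3. Which bond is new? C1-C3 forms and closes that ring. Which bonds are gone? None breaks as drawn. C2-C3 drops to a single bond, N4-C2 rises to a double bond, and C1-N8 is drawn double on the product side. One set of geometries, optimised at B3LYP-D3(BJ)/def2-SVP, serves both levels; reaction energies are differences between the reactant and the product, each at its lowest located minimum; all energies are electronic energies in the gas phase. The reaction energy of this step is -39.6 kcal/mol at B3LYP-D3(BJ)/def2-SVP, -50.1 kcal/mol at ωB97M-V/def2-TZVP: a shift of -10.5 kcal/mol. For this class (153 counted steps), the shift has a median of -11.4 kcal/mol, eight of ten from -12.7 kcal/mol to -10.4 kcal/mol; this step is among those counted and lies inside that span. For a further step in this class, the class's rule gives that step's reaction energy at ωB97M-V/def2-TZVP as the one at B3LYP-D3(BJ)/def2-SVP less 11.4 kcal/mol; 1.3 kcal/mol is the margin (how far that span reaches from its median); the margin tells how well the one level can stand in for the other in this class, not how accurate either is. On this step: -39.6 kcal/mol less 11.4 kcal/mol gives -51.0 kcal/mol, where ωB97M-V/def2-TZVP gives -50.1 kcal/mol, 0.9 kcal/mol away, inside the margin; taken over unchanged, the value at B3LYP-D3(BJ)/def2-SVP would lie 10.5 kcal/mol from the one at ωB97M-V/def2-TZVP.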